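What could the forecaster see, and what not? It saw the two structures, the bonds that change, the level and the medium. It saw no number of the calculation. The step as drawn is `C/[N+:7]([CH2-:1])=[CH:5]/C.CO[CH:9]=[CH2:4]>>CO[C@@H:9]1[C@H:5](C)[N:7](C)[CH2:1][CH2:4]1`.

The step drawn here, read from left to right, is a 1,3-dipolar cycloaddition of an azomethine ylide to an alkene.

Partner A is `[CH2-:1]/[N+:7](C)=[CH:5]\C`, which bears C1, C5 and N7, and partner B is `[CH2:4]=[CH:9]OC`, which bears C4 and C9.

What can be read off the drawing? In partner A, C1 is a methylene end, C5 carries a methyl group, and N7 between them carries another. The drawing puts a formal positive charge on N7 and a formal negative charge on C1. In partner B, C9 carries the methoxy group and C4 is the terminal carbon. C5-C9 and C1-C4 form, and a ring of five atoms closes from C9, C5, N7, C1 and C4. C5-N7 drops to a single bond, and C9-C4 drops to a single bond.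

Three things have to be known: how high the barrier is, how long the two forming bonds are at the transition state, and where on the path that transition state stands.

The forecaster reasoned that both partners were electron-rich. It reasoned that the methoxy group would make partner B a poor acceptor. The forecaster expected a weak orbital interaction, and it expected a barrier considerably above that of an attack on an electron-poor alkene. It also expected the organising of the two partners to add an entropic cost on the way up from the complex.

The two forming bonds were expected to be unequal. The forecaster reasoned that C1 would be the most nucleophilic carbon of partner A. It reasoned that C4 would be the open end of partner B, and that the C1-C4 contact should therefore be the shorter one. The forecaster thought the substituents on C5 and C9 would lengthen the other contact. It judged that the donor oxygen on C9 would make that carbon a less welcoming site for partner A.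

The step should release much energy, since two sigma bonds and a ring form. The forecaster concluded that the transition state should sit on the early side of the path.

Each of these claims now needs its number, and each number needs its convention. The setting, unless another is named: free energy (low modes after Grimme, 1 atm), ωB97M-V/def2-TZVP//B3LYP-D3(BJ)/def2-SVP, the gas phase, with a barrier measured from the complex of the two partners.

Does the path have a true saddle point at all? The optimised structure has a single imaginary frequency of 360i cm-1, and along the path the bonds change in one stage.

How high does the path climb? The calculation gives a barrier of 10.6 kcal/mol at ωB97M-V/def2-TZVP//B3LYP-D3(BJ)/def2-SVP in the gas phase, in free energy (low modes after Grimme, 1 atm), above the complex of the two partners. The blind forecast of 22.0 kcal/mol for the barrier in free energy (low modes after Grimme, 1 atm) above the complex of the two partners at ωB97M-V/def2-TZVP//B3LYP-D3(BJ)/def2-SVP in the gas phase proved 11.4 kcal/mol too high.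

For the whole step there is a -56.5 kcal/mol reaction energy at ωB97M-V/def2-TZVP//B3LYP-D3(BJ)/def2-SVP in the gas phase, in free energy (low modes after Grimme, 1 atm), between the minima at the two ends of the path.

What separates the reacting carbons at the saddle point? One contact comes out with C5-C9 at 2.58 Å at the transition state. The forecast of 2.45 Å for C5-C9 proved 0.13 Å too short, which counts as a hit.

The other contact stands with C1-C4 at 2.32 Å. The forecast of 2.20 Å for C1-C4 proved 0.12 Å too short, which counts as a hit.

For scale, the finished ring has C5-C9 at 1.56 Å at the product end of the path and C1-C4 at 1.52 Å.

What moves in the imaginary mode? C5-C9 makes up 35% of the stretching of the two forming bonds in the imaginary mode, and C1-C4 makes up 65% of the stretching of the two forming bonds in the imaginary mode.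

What does it cost to bring the partners into this shape? The electronic distortion energy of partner A at B3LYP-D3(BJ)/def2-SVP in the gas phase, 8.9 kcal/mol, and that of partner B, 8.2 kcal/mol, are about the same. Against that cost stands an electronic interaction energy of -15.6 kcal/mol between the two distorted partners at the transition state at B3LYP-D3(BJ)/def2-SVP in the gas phase.

Which pair of frontier orbitals lies closer? The gap from the HOMO of partner B to the LUMO of partner A at B3LYP-D3(BJ)/def2-SVP, 6.3 eV, is larger than the gap from the HOMO of partner A to the LUMO of partner B at B3LYP-D3(BJ)/def2-SVP, 4.8 eV.

Which way does charge move, and how much of each bond exists at the saddle point? By bond order is meant the Wiberg bond order in the IAO basis, by charge the IAO charge, at B3LYP-D3(BJ)/def2-SVP. Partner A has given up 0.10 e of charge at the transition state, and partner B has taken up 0.10 e of charge at the transition state.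

The two new contacts carry a C5-C9 bond order of 0.25 at the transition state and a C1-C4 bond order of 0.32. Among the bonds already present, the calculation has a C5-N7 bond order of 1.28, a C9-C4 bond order of 1.58 and a C1-N7 bond order of 1.30.

Where, then, does the transition state stand on the path? C5-C9 stands at 24% of its change in bond order, and C1-C4 stands at 30% of its change in bond order. On average the two forming bonds stand at 27% of their change in bond order. The blind forecast that the transition state would be early holds: this is an early transition state.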